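`CO[C:7]#[CH:6].C[BH:8]C`

A methoxy group sits on C7 of the alkyne `CO[C:7]#[CH:6]`, and the other alkyne carbon, C6, carries one hydrogen. In the borane `C[BH:8]C`, B8 carries two methyl groups and the hydrogen H8. The reaction as drawn is `CO[C:7]#[CH:6].C[BH:8]C>>CO[C:7](=[CH2:6])[B:8](C)C`. As drawn, from left to right, this step is a hydroboration of an alkyne by a free monomeric borane, boron and hydrogen adding to one side over four centres. Boron attaches at the methoxy-bearing end: the new bond C7-B8 forms. H8 leaves boron for the terminal carbon: the B8-H8 bond breaks and the new bond C6-H8 forms. The C7-C6 triple bond drops to a double bond. The product `[CH2:6]=[C:7](OC)[B:8](C)C` is an alkene in which C7 now bears boron with its two methyl groups as well as the methoxy group, and C6 now bears two hydrogens, one of them the former H8. Geometries from B3LYP-D3(BJ)/def2-SVP; on them electronic energies in the gas phase, barriers from the separated molecules. This step's barrier reads 3.7 kcal/mol at M06-2X/def2-TZVP and 3.4 kcal/mol at ωB97M-V/def2-TZVP, a move by -0.3 kcal/mol. Eight of ten of the 126 steps of its class computed alike show a move between -1.6 kcal/mol and -0.2 kcal/mol, with a median of -0.7 kcal/mol: this step lies inside that span. In size the class's median move, -0.7 kcal/mol, stays under the allowance, so the allowance matters more; for a next step computed alike, put the ωB97M-V/def2-TZVP barrier at the M06-2X/def2-TZVP barrier plus the class's median, allowance 0.9 kcal/mol: of the steps counted, eight of ten or more bear that out. With nothing added this step's barriers at M06-2X/def2-TZVP and at ωB97M-V/def2-TZVP lie 0.3 kcal/mol apart; adding the median gives 3.0 kcal/mol and leaves 0.4 kcal/mol: within the allowance; for this one step adding the median widens the miss. This step belongs to the 126 steps counted.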